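`Br[c:3]1[cH:2][cH:7]o[cH:9]1.CNC(=O)[CH:4]=[CH2:6]`

Six atoms carry the whole change in this step: C7, C2, C3 and C9 of the bromofuran `Br[c:3]1[cH:2][cH:7]o[cH:9]1`, and C4 and C6 of the acrylamide `[CH2:6]=[CH:4]C(=O)NC`. At the saddle point these reacting atoms form a ring of six, and its shape is endo, with the amide s-cis. Two new bonds close that ring. C7-C4 forms at the furan carbon next to oxygen on the side away from bromine, and it goes to the alkene carbon that bears the methylamide group. C9-C6 forms at the other carbon next to oxygen, the neighbour of the brominated C3, and it goes to the methylene end. Within the furan, C7-C2 drops to a single bond and C3-C9 drops to a single bond, while C2-C3 rises to a double bond. C4-C6 drops to a single bond in the same step. What comes out is the oxygen-bridged bicycle `CNC(=O)[C@@H:4]1[CH2:6][C@H:9]2O[C@@H:7]1[CH:2]=[C:3]2Br`, with bromine still on C3 at the remaining double bond.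

The saddle point and the minima on both sides were optimised at B3LYP-D3(BJ)/def2-SVP; every other level is a single point on those geometries. How high is the barrier there, and what do the other levels make of it? What does each say about the energy of the product against the starting pair?

A word on conventions before any value: energies are given in electronic energy at B3LYP-D3(BJ)/def2-SVP in the gas phase, unless something else is named, and a barrier is counted from the separated molecules. For the climb to the saddle point, on the geometries optimised at B3LYP-D3(BJ)/def2-SVP, the saddle point's and those of the minima on both sides, the barrier in electronic energy above the separated molecules in the gas phase comes to 13.2 kcal/mol at B3LYP-D3(BJ)/def2-SVP, 13.7 kcal/mol at M06-2X/6-31G(d), 12.4 kcal/mol at PBE0-D3(BJ)/def2-TZVP, 15.8 kcal/mol at ωB97X-D/def2-SVP and 19.2 kcal/mol at ωB97X-D/def2-TZVP.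

Now the reaction energies. At the geometry's own level the product side comes out with a -13.1 kcal/mol reaction energy in electronic energy between the separate, relaxed molecules of the two sides at B3LYP-D3(BJ)/def2-SVP in the gas phase. The next level has a -19.4 kcal/mol reaction energy in electronic energy between the separate, relaxed molecules of the two sides at M06-2X/6-31G(d)//B3LYP-D3(BJ)/def2-SVP in the gas phase. Then comes a -18.9 kcal/mol reaction energy in electronic energy between the separate, relaxed molecules of the two sides at PBE0-D3(BJ)/def2-TZVP//B3LYP-D3(BJ)/def2-SVP in the gas phase. The last two levels share their first name, and the one with the split-valence basis has a -18.8 kcal/mol reaction energy in electronic energy between the separate, relaxed molecules of the two sides at ωB97X-D/def2-SVP//B3LYP-D3(BJ)/def2-SVP in the gas phase. Its triple-zeta partner has a -14.8 kcal/mol reaction energy in electronic energy between the separate, relaxed molecules of the two sides at ωB97X-D/def2-TZVP//B3LYP-D3(BJ)/def2-SVP in the gas phase.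

That leaves the shifts in the barrier, in the same order of levels. Set against B3LYP-D3(BJ)/def2-SVP, M06-2X/6-31G(d)//B3LYP-D3(BJ)/def2-SVP moves the barrier, counted from the separated molecules, by 0.5 kcal/mol, which counts as about the same, both in electronic energy in the gas phase. Set against B3LYP-D3(BJ)/def2-SVP, PBE0-D3(BJ)/def2-TZVP//B3LYP-D3(BJ)/def2-SVP moves the barrier, counted from the separated molecules, by 0.8 kcal/mol, which counts as about the same, both in electronic energy in the gas phase. Set against B3LYP-D3(BJ)/def2-SVP, ωB97X-D/def2-SVP//B3LYP-D3(BJ)/def2-SVP raises the barrier, counted from the separated molecules, by 2.7 kcal/mol, both in electronic energy in the gas phase. Set against B3LYP-D3(BJ)/def2-SVP, ωB97X-D/def2-TZVP//B3LYP-D3(BJ)/def2-SVP raises the barrier, counted from the separated molecules, by 6.0 kcal/mol, both in electronic energy in the gas phase.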